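What does each molecule bring to this step, and which bonds are new on the product side?

Begin with the groups at the reacting atoms in `Fc1ccc([C:7]#[N+:1][O-:8])cc1.C/[CH:3]=[CH:4]/C=O>>C[C@@H:3]1[C:7](c2ccc(F)cc2)=[N:1][O:8][C@H:4]1C=O`. C7 bears a phenyl ring, and that ring has a fluorine para to C7. C3 bears a methyl group and one hydrogen, while C4 bears a formyl group and one hydrogen.

The step drawn here, read from left to right, is a 1,3-dipolar cycloaddition of a nitrile oxide to an alkene.

Take the left side one molecule at a time. In `[O-:8][N+:1]#[C:7]c1ccc(F)cc1`, C7 is triply bonded to N1, and N1 is joined to O8. N1 has a formal plus charge and O8 a formal minus charge, so the molecule as a whole is neutral. The second molecule, `C/[CH:3]=[CH:4]/C=O`, is an aldehyde with four carbons. Its double bond is C3-C4, drawn trans, with the methyl group and the formyl group at opposite ends.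

The right side is the single molecule `C[C@@H:3]1[C:7](c2ccc(F)cc2)=[N:1][O:8][C@H:4]1C=O`, which contains a ring of five atoms: C3, C7, N1, O8 and C4, with C4 joined back to C3. Two bonds are new on the product side, C7-C3 and O8-C4. Every pair of atoms bonded on the left is still bonded on the right. C7-N1 drops from a triple to a double bond, and C3-C4 drops to a single bond. N1 and O8 carry no formal charge in the ring. C3 and C4 are both stereocentres, each with four different substituents, and the drawing fixes the configuration at each.

Only the level of the energy changes: the geometries are those of B3LYP-D3(BJ)/def2-SVP; reaction energies are differences between the separate, relaxed molecules of the two sides; electronic energies in the gas phase are used throughout.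

From B3LYP-D3(BJ)/def2-SVP to B3LYP-D3(BJ)/def2-TZVP this step's reaction energy goes from -37.6 kcal/mol to -32.5 kcal/mol; that is a shift of +5.1 kcal/mol.

In this class, with 1,539 steps counted, the same change of level shifts the reaction energy by +4.4 kcal/mol in the median, by +3.3 kcal/mol to +5.6 kcal/mol in eight of ten; among those counted, this step lies inside that span.

On a further step of the class, the estimate of the reaction energy at B3LYP-D3(BJ)/def2-TZVP is the value at B3LYP-D3(BJ)/def2-SVP plus 4.4 kcal/mol; the margin is 1.2 kcal/mol, as far as that span reaches from the median; such a margin covers the move from one level to the other and says nothing of the error left at the second.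

On this step: -37.6 kcal/mol plus 4.4 kcal/mol gives -33.2 kcal/mol; the value computed at B3LYP-D3(BJ)/def2-TZVP is -32.5 kcal/mol; 0.7 kcal/mol apart, inside the margin. B3LYP-D3(BJ)/def2-TZVP puts this step's reaction energy too high: on the same geometries ωB97M-V/def2-TZVP gives -45.3 kcal/mol.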